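Which bonds have to be made and broken in `CN(C)C(=O)[C:3]1=[CH:2][C@H:5]2[CH2:10][CH2:4][C@@H:1]1[C:11](C#N)=[C:6]2C#N>>CN(C)C(=O)[c:3]1[cH:2][cH:5][c:6](C#N)[c:11](C#N)[cH:1]1.[CH2:10]=[CH2:4]`? Two bonds break, C5-C10 and C1-C4, and no new bond has to form between atoms that were apart. The step drawn here, read from left to right, is a retro-Diels-Alder loss of an alkene from a bicyclooctadiene to an arene.

Now read the reactant with me. The six-membered ring runs through C1, C3, C2, C5, C6 and C11, and it carries two drawn double bonds, C2-C3 and C11-C6. You find the dimethylamide group on C3 and a cyano group on each of C6 and C11. C1 and C5 each hold one end of the two-carbon bridge, and that bridge leaves as the alkene, where C4-C10 rises to a double bond.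

Where do the structures come from? The saddle point and the minima on both sides were optimised at B3LYP-D3(BJ)/def2-SVP in the gas phase, and every other level you meet today is a single point on those structures. So what does each of those levels do to the barrier, and what does it do to the reaction energy? One convention comes before any number: unless something else is named, an energy here is an electronic energy at B3LYP-D3(BJ)/def2-SVP in the gas phase, and a barrier is counted from the reactant at its lowest located minimum.

Begin with the shifts, and keep the names in order. In electronic energy in the gas phase, the change from B3LYP-D3(BJ)/def2-SVP to B3LYP/6-31G(d)//B3LYP-D3(BJ)/def2-SVP raises the barrier, counted from the reactant at its lowest located minimum, by 1.2 kcal/mol. Now take the triple-zeta basis set. In electronic energy in the gas phase, the change from B3LYP-D3(BJ)/def2-SVP to B3LYP-D3(BJ)/def2-TZVP//B3LYP-D3(BJ)/def2-SVP lowers the barrier, counted from the reactant at its lowest located minimum, by 2.4 kcal/mol. Next, leave that family of names for three others. In electronic energy in the gas phase, the change from B3LYP-D3(BJ)/def2-SVP to M06-2X/6-31G(d)//B3LYP-D3(BJ)/def2-SVP raises the barrier, counted from the reactant at its lowest located minimum, by 4.9 kcal/mol. Here is the second of the three. In electronic energy in the gas phase, the change from B3LYP-D3(BJ)/def2-SVP to PBE0-D3(BJ)/def2-SVP//B3LYP-D3(BJ)/def2-SVP raises the barrier, counted from the reactant at its lowest located minimum, by 6.4 kcal/mol. And the third? In electronic energy in the gas phase, the change from B3LYP-D3(BJ)/def2-SVP to ωB97X-D/def2-SVP//B3LYP-D3(BJ)/def2-SVP raises the barrier, counted from the reactant at its lowest located minimum, by 8.8 kcal/mol.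

What are the barriers themselves, in that same order? For this one saddle point, keeping the structures of the saddle point and of the minima on both sides as B3LYP-D3(BJ)/def2-SVP gave them, the barrier in electronic energy above the reactant at its lowest located minimum in the gas phase is 29.7 kcal/mol at B3LYP-D3(BJ)/def2-SVP, 30.9 kcal/mol at B3LYP/6-31G(d), 27.3 kcal/mol at B3LYP-D3(BJ)/def2-TZVP, 34.6 kcal/mol at M06-2X/6-31G(d), 36.1 kcal/mol at PBE0-D3(BJ)/def2-SVP and 38.5 kcal/mol at ωB97X-D/def2-SVP.

Now turn to the two sides of the step, with the arene and the alkene apart from each other. What do you find at the level of the structures? You find a reaction energy in electronic energy between the separate, relaxed molecules of the two sides at B3LYP-D3(BJ)/def2-SVP in the gas phase that comes to 6.5 kcal/mol. Beside it stand a reaction energy in electronic energy between the separate, relaxed molecules of the two sides at B3LYP/6-31G(d)//B3LYP-D3(BJ)/def2-SVP in the gas phase that comes to -0.9 kcal/mol and a reaction energy in electronic energy between the separate, relaxed molecules of the two sides at B3LYP-D3(BJ)/def2-TZVP//B3LYP-D3(BJ)/def2-SVP in the gas phase that comes to 0.0 kcal/mol. For the remaining three levels, you have a reaction energy in electronic energy between the separate, relaxed molecules of the two sides at M06-2X/6-31G(d)//B3LYP-D3(BJ)/def2-SVP in the gas phase that comes to 10.9 kcal/mol, a reaction energy in electronic energy between the separate, relaxed molecules of the two sides at PBE0-D3(BJ)/def2-SVP//B3LYP-D3(BJ)/def2-SVP in the gas phase that comes to 16.9 kcal/mol and a reaction energy in electronic energy between the separate, relaxed molecules of the two sides at ωB97X-D/def2-SVP//B3LYP-D3(BJ)/def2-SVP in the gas phase that comes to 13.2 kcal/mol. Outside that comparison, ωB97M-V/def2-TZVP, which benchmarks usually find more accurate, gives this step a barrier of 35.7 kcal/mol and a reaction energy of +8.6 kcal/mol on the same geometries.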